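`C/[C:1](C(=O)C(F)(F)F)=[S+:2]\[O-:3].C[C:5]#[C:9]Br`

C1 of the sulfine carries a methyl group and a carbonyl group that bears a trifluoromethyl group. C1 is doubly bonded to S2, which holds the formal positive charge, and S2 is joined to O3, which holds the formal negative charge. In the alkyne, C5 carries a methyl group and C9 a bromine atom. The reaction as drawn is `C/[C:1](C(=O)C(F)(F)F)=[S+:2]\[O-:3].C[C:5]#[C:9]Br>>C[C@@:1]1(C(=O)C(F)(F)F)[S:2][O:3][C:9](Br)=[C:5]1C`. Two bonds form, C1-C5 and O3-C9, and a ring of five atoms closes, made up of C1, S2, O3, C9 and C5. C1-S2 drops to a single bond, and C5-C9 drops from a triple to a double bond. The step drawn here, read from left to right, is a 1,3-dipolar cycloaddition of a sulfine (a thiocarbonyl oxide) to an alkyne. This sulfine has two forms, and this step starts from the one with the larger group on carbon across from the oxygen; its barrier and reaction energy count from that form alone. How high is the saddle point between these structures, and how much does that height depend on the kind of energy quoted? Unless something else is named, barriers are counted from the separated molecules and given in electronic energy, in the gas phase, at ωB97M-V/def2-TZVP//B3LYP-D3(BJ)/def2-SVP. The calculation gives a barrier of 26.9 kcal/mol at ωB97M-V/def2-TZVP//B3LYP-D3(BJ)/def2-SVP in the gas phase, in electronic energy, above the separated molecules. Vibrations enter next, and the zero-point energy brings a barrier of 28.0 kcal/mol at ωB97M-V/def2-TZVP//B3LYP-D3(BJ)/def2-SVP in the gas phase, in electronic energy with zero-point energy, above the separated molecules. Thermal terms come in with the enthalpy, which gives a barrier of 27.3 kcal/mol at ωB97M-V/def2-TZVP//B3LYP-D3(BJ)/def2-SVP in the gas phase, in enthalpy, above the separated molecules. The move to free energy brings a barrier of 41.1 kcal/mol at ωB97M-V/def2-TZVP//B3LYP-D3(BJ)/def2-SVP in the gas phase, in free energy (harmonic, 1 atm), above the separated molecules. The treatment of low modes after Grimme gives each vibration an entropy between that of a harmonic oscillator and that of a free rotor, the softer the vibration the closer to the rotor, while zero-point energy and enthalpy stay harmonic. With this treatment, the saddle point stands at a barrier of 41.4 kcal/mol at ωB97M-V/def2-TZVP//B3LYP-D3(BJ)/def2-SVP in the gas phase, in free energy (low modes after Grimme, 1 atm), above the separated molecules. The standard state remains as the final choice, and its change gives a barrier of 39.2 kcal/mol at ωB97M-V/def2-TZVP//B3LYP-D3(BJ)/def2-SVP in the gas phase, in free energy (harmonic, 1 M), above the separated molecules and a barrier of 39.5 kcal/mol at ωB97M-V/def2-TZVP//B3LYP-D3(BJ)/def2-SVP in the gas phase, in free energy (low modes after Grimme, 1 M), above the separated molecules. Where does the path lead? The ring-forming step has a -49.1 kcal/mol reaction energy at B3LYP-D3(BJ)/def2-SVP in the gas phase, in electronic energy, between the minima at the two ends of the path. The same step has a -44.2 kcal/mol reaction energy at ωB97M-V/def2-TZVP//B3LYP-D3(BJ)/def2-SVP in the gas phase, in electronic energy, between the minima at the two ends of the path.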